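`CO[CH:1]=[C:9]=O.CC(C(C)C)=[C:5]=[O:8]`

The bonds at stake are C1-C5 and C9-O8, which form, and C1-C9 and C5-O8, which each drop to a single bond, in the reaction `CO[CH:1]=[C:9]=O.CC(C(C)C)=[C:5]=[O:8]>>CO[C@H:1]1[C:9](=O)[O:8]/[C:5]1=C(/C)C(C)C`. As drawn, from left to right, this step is a [2+2] cycloaddition of two ketenes to a 4-alkylidene beta-lactone (the diketene type).

One molecule, `CO[CH:1]=[C:9]=O`, is a ketene with a methoxy group on its terminal carbon: C1 carries that group and one hydrogen and is doubly bonded to C9, the central ketene carbon, which is in turn doubly bonded to an unlabelled oxygen. The other molecule, `CC(C(C)C)=[C:5]=[O:8]`, is a ketene as well: C5 is its central carbon, doubly bonded to O8 on one side and on the other to an unlabelled carbon that bears a methyl group and an isopropyl group. That unlabelled carbon carries no hydrogen, and C5 carries none either.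

The new bond C1-C5 joins the methoxy-bearing carbon of one ketene to the central carbon of the other. The new bond C9-O8 joins the central carbon of the methoxy-bearing ketene to the oxygen of the other. C1-C9 and C5-O8 each drop to a single bond, with C1 still attached to C9 and C5 still attached to O8. The atoms C1, C9, O8 and C5 are thus linked in a closed sequence, so the product `CO[C@H:1]1[C:9](=O)[O:8]/[C:5]1=C(/C)C(C)C` holds a four-membered ring of three carbons and one oxygen.

In that ring O8 stands between C9 and C5, and C1 stands between C9 and C5 on the opposite side. C9 keeps its double bond to the unlabelled oxygen as a carbonyl group. C5 keeps a double bond outside the ring, to the carbon with the methyl and isopropyl groups. C1 holds the methoxy group and its hydrogen and is drawn as a stereocentre of one defined configuration, and the double bond at C5 is drawn with a defined geometry. All three species are drawn as neutral molecules.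

Energies are electronic, at B3LYP-D3(BJ)/def2-SVP in the gas phase, counted from the complex of the two partners; how far a bond has come means the share made of its change in Wiberg bond order between the path's two ends. The step has a barrier of 17.5 kcal/mol and a reaction energy of -36.2 kcal/mol. At the saddle point C1-C5 measures 2.13 Å (bond order 0.30) and C9-O8 measures 2.13 Å (bond order 0.21). There the two forming bonds have come 26% of their way on the mean; in its class, 251 steps computed alike, the median is 33% and eight of ten lie between 26% and 44%: this step lies at the lower edge of that span, within a point of its end. Up to a reaction energy of -30.8 kcal/mol, their median, these steps make up the more downhill half, with saddle points at a median of 28%; the other half at 39%: in this class the bonds have come less far at the saddle points of the more downhill steps; this step is of the more downhill half. Its class beside two others computed alike, in the order of their median reaction energies; each gives that median and the median of how far the bonds have come at the saddle points: 158 steps of the kind a 1,3-dipolar cycloaddition of an azimine to an alkyne: -51.5 kcal/mol, 30%; this step's own class, 251 steps: -30.8 kcal/mol, 33%; 42 steps of the kind a Chugaev elimination: +2.6 kcal/mol, 45%. Over the steps of this step's class the bond in C1-C5's place is the further along at the saddle point in 97 of every 100, the one in C9-O8's place in 0; in 3 the two are level or no call can be made; for this step no call can be made. A next step of this step's class has 11 points to allow for around the class's median: eight of ten or more of its steps keep within that; less far the more downhill that next step is.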